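Let us write the step on the board: `CC[S:1][O:5][CH2:7][C:4]#[C:9]c1ccco1>>CC[S@@:1](=[O:5])[C:9](c1ccco1)=[C:4]=[CH2:7]`.

The forecaster pictured a sulfur lone pair reaching toward C9 inside a cyclic array of five atoms. As drawn, from left to right, this step is a [2,3]-sigmatropic rearrangement of a propargylic sulfenate to an allenyl sulfoxide. Reading the drawing, C9-S1 forms and C7-O5 breaks. On the left, S1 carries the ethyl group and is joined to O5, O5 is joined to the methylene C7, and C4 and C9 make up the triple bond, with the furan ring on C9. On the right, S1 carries O5, the ethyl group and C9, and C9, C4 and C7 make up the allene.

The forecaster reasoned that a weak sulfur-oxygen single bond would give way to a strong sulfur-oxygen double bond, and that the product would be strongly favoured. The forecaster concluded that so exergonic a step should have an early transition state, with the alkyne only beginning to bend toward the allene. The forecaster argued that the furyl group on C9 would spread the partial charge developing there and would lower the barrier. The forecaster judged that the bare methylene at C7 and the small ethyl group on sulfur would leave the cyclic array unencumbered. The forecaster expected a modest barrier for a step accelerated in this way. The forecaster reasoned that a bond to sulfur would be long and polarizable, so C9-S1 should still be long at the transition state. The forecaster expected C7-O5 to be moderately stretched at that point.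

Now we leave the forecast and take up the calculation, bond by bond. For the breaking bond we start from the reactant end of the path, where the calculation has C7-O5 measuring 1.43 Å at the reactant end of the path. The optimised transition state has C7-O5 measuring 1.83 Å at the transition state. The forecast of 1.95 Å for C7-O5 turned out 0.12 Å too long, which counts as a hit.

We turn to the new bond and write down its final value, C9-S1 measuring 1.87 Å at the product end of the path. The same structure as before, the transition state, shows C9-S1 measuring 2.22 Å at the transition state. The forecast of 2.45 Å for C9-S1 turned out 0.23 Å too long.

A convention for the next lines: charges are IAO charges and bond orders are Wiberg bond orders in the IAO basis, at B3LYP-D3(BJ)/def2-SVP. How far have the bonds come? The computed transition state has a C9-S1 bond order of 0.45 at the transition state and a C7-O5 bond order of 0.52. Elsewhere in the array it has a C4-C7 bond order of 1.39, an O5-S1 bond order of 1.10 and a C9-C4 bond order of 2.17. C9-S1 stands at 58% of its change in bond order, and C7-O5 stands at 46% of its change in bond order. The two forming and breaking bonds have made 52% of their change in bond order on average. The blind forecast that the transition state would be early does not hold: this is a central transition state.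

Let us also note the two atoms of the sulfur-oxygen link. We begin with S1 with a charge of 0.31 e at the reactant end of the path and O5 with a charge of -0.50 e. On the board beside them go S1 with a charge of 0.71 e at the transition state and O5 with a charge of -0.65 e.

What does the path look like as a whole? The path has a single stage.

Before we write an energy on the board, one convention: unless the sentence names something else, read every energy as free energy (harmonic, 1 M) at ωB97M-V/def2-TZVP on geometries from B3LYP-D3(BJ)/def2-SVP in the gas phase and every barrier as measured from the minimum at the reactant end of the path. For the whole step the calculation gives a -2.2 kcal/mol reaction energy at ωB97M-V/def2-TZVP//B3LYP-D3(BJ)/def2-SVP in the gas phase, in free energy (harmonic, 1 M), between the minima at the two ends of the path. At this level, the product is less strongly favoured than the forecaster expected. How high is the pass? The path carries a barrier of 20.9 kcal/mol at ωB97M-V/def2-TZVP//B3LYP-D3(BJ)/def2-SVP in the gas phase, in free energy (harmonic, 1 M), above the minimum at the reactant end of the path. The blind forecast of 17.0 kcal/mol for the barrier in free energy (harmonic, 1 M) above the minimum at the reactant end of the path at ωB97M-V/def2-TZVP//B3LYP-D3(BJ)/def2-SVP in the gas phase turned out 3.9 kcal/mol too low.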